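How high is the barrier of the step `CC/[CH:2]=[N+:7](/C)[O-:6].C/[CH:8]=[CH:5]/CC#N>>CC[C@@H:2]1[N:7](C)[O:6][C@@H:8](C)[C@@H:5]1CC#N`, and from which starting point is it counted?

On the left, C2 of the nitrone carries an ethyl group and a hydrogen and stands double-bonded to N7. N7 bears a formal positive charge, a methyl group and O6, which bears the formal negative charge. In the alkene, C8 carries a methyl group and C5 a cyanomethyl group, whose methylene stands between C5 and the cyano group. On the right, C2-C5 and O6-C8 are new bonds, C2-N7 and C5-C8 have each dropped to a single bond, and a five-membered ring of C2, N7, O6, C8 and C5 has closed. As drawn, from left to right, this step is a 1,3-dipolar cycloaddition of a nitrone to an alkene.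

The forecaster reasoned that the methylene insulated the cyano group from the alkene. The forecaster judged both partners unactivated and expected a mediocre frontier-orbital match to fix the barrier. The forecaster also reasoned that two new sigma bonds built from two pi bonds would make the step downhill.

Unless something else is named, an energy here is an electronic energy at ωB97M-V/def2-TZVP on geometries from B3LYP-D3(BJ)/def2-SVP in the gas phase and a barrier is counted from the separated molecules. The calculation finds a barrier that comes to 16.9 kcal/mol above the separated molecules, in electronic energy at ωB97M-V/def2-TZVP//B3LYP-D3(BJ)/def2-SVP in the gas phase. The blind forecast of 15.5 kcal/mol for the barrier in electronic energy above the separated molecules at ωB97M-V/def2-TZVP//B3LYP-D3(BJ)/def2-SVP in the gas phase proved 1.4 kcal/mol too low, which counts as a hit.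

The next kinds of energy go one by one. Adding the vibrational ground state brings a barrier that comes to 18.5 kcal/mol above the separated molecules, in electronic energy with zero-point energy at ωB97M-V/def2-TZVP//B3LYP-D3(BJ)/def2-SVP in the gas phase. The thermal correction leads to a barrier that comes to 17.8 kcal/mol above the separated molecules, in enthalpy at ωB97M-V/def2-TZVP//B3LYP-D3(BJ)/def2-SVP in the gas phase. Passing to free energy gives a barrier that comes to 32.1 kcal/mol above the separated molecules, in free energy (harmonic, 1 atm) at ωB97M-V/def2-TZVP//B3LYP-D3(BJ)/def2-SVP in the gas phase.

The treatment of low modes after Grimme gives each vibration an entropy between that of a harmonic oscillator and that of a free rotor, closer to the rotor the softer the vibration, and it leaves zero-point energy and enthalpy harmonic. This treatment yields a barrier that comes to 32.6 kcal/mol above the separated molecules, in free energy (low modes after Grimme, 1 atm) at ωB97M-V/def2-TZVP//B3LYP-D3(BJ)/def2-SVP in the gas phase.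

A change of standard state remains. The harmonic treatment now stands at a barrier that comes to 30.2 kcal/mol above the separated molecules, in free energy (harmonic, 1 M) at ωB97M-V/def2-TZVP//B3LYP-D3(BJ)/def2-SVP in the gas phase. The treatment of low modes stands at a barrier that comes to 30.7 kcal/mol above the separated molecules, in free energy (low modes after Grimme, 1 M) at ωB97M-V/def2-TZVP//B3LYP-D3(BJ)/def2-SVP in the gas phase.

The calculation also arrives at a barrier that comes to 25.0 kcal/mol above the complex of the two partners, in electronic energy at ωB97M-V/def2-TZVP//B3LYP-D3(BJ)/def2-SVP in the gas phase. In free energy the same start has a barrier that comes to 28.6 kcal/mol above the complex of the two partners, in free energy (harmonic, 1 M) at ωB97M-V/def2-TZVP//B3LYP-D3(BJ)/def2-SVP in the gas phase. As for the distance between the two starting points, counted from the complex of the two partners the barrier in electronic energy at B3LYP-D3(BJ)/def2-SVP in the gas phase is 10.4 kcal/mol higher than counted from the separated molecules. One caution: in a basis of this size each partner borrows the other's basis functions once the two are close, which lowers the complex and the transition state by a few kcal/mol against the separated molecules (basis-set superposition).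

Last comes the destination of the step. The step delivers a -34.0 kcal/mol reaction energy between the separate, relaxed molecules of the two sides, in electronic energy at ωB97M-V/def2-TZVP//B3LYP-D3(BJ)/def2-SVP in the gas phase. The blind forecast of -29.0 kcal/mol for the reaction energy in electronic energy between the separate, relaxed molecules of the two sides at ωB97M-V/def2-TZVP//B3LYP-D3(BJ)/def2-SVP in the gas phase proved 5.0 kcal/mol too high. The path ends with a -23.9 kcal/mol reaction energy between the minima at the two ends of the path, in electronic energy at ωB97M-V/def2-TZVP//B3LYP-D3(BJ)/def2-SVP in the gas phase. It also carries a -18.2 kcal/mol reaction energy between the minima at the two ends of the path, in electronic energy at B3LYP-D3(BJ)/def2-SVP in the gas phase.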